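What is the barrier of this step, and on which choices does its number depend?

The step as drawn is `CC(C)C(C)(C)[C:9]#[CH:7].C[S:4][OH:1]>>CC(C)C(C)(C)[C:9](=[CH2:7])[S@@:4](C)=[O:1]`. On the left, C7 is the end of the triple bond and carries one hydrogen. C9, the other end, carries a quaternary carbon, and that carbon bears two methyl groups and an isopropyl group. In the second molecule, S4 carries a methyl group and O1, and O1 carries H1. On the right, the former H1 stands on C7 and S4 stands on C9, with its methyl group and O1 still attached. Two bonds form, C7-H1 and C9-S4, and one breaks, O1-H1. C7-C9 is drawn triple on the left and double on the right, and the sulfur-oxygen link is drawn double in the product. As drawn, from left to right, this step is a syn addition of a sulfenic acid to an alkyne over five centres, giving the vinyl sulfoxide.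

Three questions are open. How high is the saddle point of this step? From which starting point is that height measured? How does the number move when the same structures are taken to another level of theory?

Before any height can be named, the terms of the count need stating: what follows is electronic energy at ωB97M-V/def2-TZVP on geometries from B3LYP-D3(BJ)/def2-SVP in the gas phase wherever nothing else is named, with each barrier counted from the separated molecules. On that footing the calculation gives a 13.7 kcal/mol barrier at ωB97M-V/def2-TZVP//B3LYP-D3(BJ)/def2-SVP in the gas phase, in electronic energy, above the separated molecules.

A second starting point is the minimum at the reactant end of the path, where the two partners lie in one complex. The same saddle point carries a 20.3 kcal/mol barrier at ωB97M-V/def2-TZVP//B3LYP-D3(BJ)/def2-SVP in the gas phase, in electronic energy, above the complex of the two partners. How far apart do the two starting points lie where the structures were optimised? Counted from the complex of the two partners the barrier in electronic energy at B3LYP-D3(BJ)/def2-SVP in the gas phase is 10.3 kcal/mol higher than counted from the separated molecules. One caution: in a basis of this size each partner borrows the other's basis functions once the two are close, which lowers the complex and the transition state by a few kcal/mol against the separated molecules (basis-set superposition).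

Now the structures stay as they are, and only the method behind the energy changes. What does each level give? One set of structures, the saddle point and the minima on both sides as optimised at B3LYP-D3(BJ)/def2-SVP, gives a barrier in electronic energy above the separated molecules in the gas phase of 7.1 kcal/mol at B3LYP-D3(BJ)/def2-SVP, 16.3 kcal/mol at M06-2X/6-311+G(d,p), 4.8 kcal/mol at PBE0-D3(BJ)/def2-SVP, 13.7 kcal/mol at ωB97X-D/def2-TZVP and 13.7 kcal/mol at ωB97M-V/def2-TZVP.

Each of these can be set against the geometry's own level. Going from B3LYP-D3(BJ)/def2-SVP to M06-2X/6-311+G(d,p)//B3LYP-D3(BJ)/def2-SVP, in electronic energy in the gas phase, raises the barrier, counted from the separated molecules, by 9.2 kcal/mol. The next comparison starts from the same reference: going from B3LYP-D3(BJ)/def2-SVP to PBE0-D3(BJ)/def2-SVP//B3LYP-D3(BJ)/def2-SVP, in electronic energy in the gas phase, lowers the barrier, counted from the separated molecules, by 2.3 kcal/mol. The third comparison has that reference too: going from B3LYP-D3(BJ)/def2-SVP to ωB97X-D/def2-TZVP//B3LYP-D3(BJ)/def2-SVP, in electronic energy in the gas phase, raises the barrier, counted from the separated molecules, by 6.6 kcal/mol.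

Last comes where the step leads, which is the vinyl sulfoxide on the right of the drawing. The step has a reaction energy of -21.0 kcal/mol at ωB97M-V/def2-TZVP//B3LYP-D3(BJ)/def2-SVP in the gas phase, in electronic energy, between the minima at the two ends of the path. The same step has a reaction energy of -14.0 kcal/mol at B3LYP-D3(BJ)/def2-SVP in the gas phase, in electronic energy, between the minima at the two ends of the path.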